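`C=CC[N:6]=[N+:2]=[N-:5].FC(F)(F)[C:1]#[CH:3]>>C=CC[n:6]1[n:2][n:5][c:1](C(F)(F)F)[cH:3]1`

`O=S(=O)(c1ccccc1)[N:6]=[N+:2]=[N-:5].FC(F)(F)[C:1]#[CH:3]>>O=S(=O)(c1ccccc1)[n:6]1[n:2][n:5][c:1](C(F)(F)F)[cH:3]1`

The pair shown is made of two reactions of a single class: from left to right as drawn, a 1,3-dipolar cycloaddition of an azide to an alkyne each time.

The two structures differ in one group, the one on N6: an allyl group in the allyl member, a phenylsulfonyl group in the phenylsulfonyl member. In the allyl member a methylene carbon is bonded to N6, and that carbon carries a vinyl end. In the phenylsulfonyl member a sulfur atom is bonded to N6, and it carries two oxygen atoms and a phenyl ring. The left-hand side of each reaction holds two separate molecules. One is an azide, with the atom sequence N6, N2, N5, a formal positive charge on N2 and a formal negative charge on N5. The other is an alkyne, with a triple bond C3-C1, a hydrogen on C3 and a trifluoromethyl group on C1. The right-hand side holds one molecule, with a five-membered ring of N6, N2, N5, C1 and C3 and no formal charges. It has two bonds that the left-hand side lacks: N6-C3 and N5-C1. No bond is gone between any two atoms: C3-C1, a triple bond on the left-hand side, is a ring bond on the right-hand side, and N2-N5 is a ring bond as well. The varied group sits directly on N6 on both sides, so on an atom whose bonds change: on the left-hand side N6 is the azide end that bears it, on the right-hand side the ring atom bonded to C3 and N2.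

Structures are not part of the comparison: reactants and products are the gas-phase ones in both media; the reaction energies compared are electronic ones, from the single level B3LYP-D3(BJ)/def2-SVP; lower means further towards the negative; at 1.0 kcal/mol or less apart, two reaction energies are too close to call; a reaction energy is, for both members, the difference between the separate, relaxed molecules of the two sides, left-hand side subtracted from right-hand side.

In the gas phase the allyl member shows a reaction energy of -80.6 kcal/mol, the phenylsulfonyl member one of -71.9 kcal/mol; the allyl member's reaction energy is the lower of the two, by 8.7 kcal/mol.

The reaction energies in a conductor-like polarizable continuum model of acetonitrile are -82.8 kcal/mol (the allyl member) and -71.9 kcal/mol (the phenylsulfonyl member): a difference of 10.9 kcal/mol, and the allyl member lies lower.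

Run the phenylsulfonyl member's reaction forwards and the allyl member's backwards, on paper: the energy of that exchange is the phenylsulfonyl member's reaction energy less the allyl member's.

As the medium changes, the allyl member's reaction energy shifts by -2.2 kcal/mol, the phenylsulfonyl member's by 0.0 kcal/mol; the difference reads +8.7 kcal/mol in the gas phase and +10.9 kcal/mol in the conductor-like model of acetonitrile and so changes by 2.2 kcal/mol.

In this class, where 420 pairs of 327 reactions are counted, the median sizes are 1.2 kcal/mol for the shift of a reaction energy and 0.4 kcal/mol for the change of a difference; in eight pairs out of ten the change stays at 1.0 kcal/mol or less; of 264 pairs with a lower member in the gas phase, that member is still the lower in the conductor-like model of acetonitrile in 215, the other one in 1, and the call is too close in 48; this pair was itself counted.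

Given a further pair from this class, take the difference as it stands in the gas phase and use that value in the conductor-like model of acetonitrile: eight pairs out of ten stay within 1.0 kcal/mol; the ranking is kept in 215 of 264 ranked pairs; single reaction energies are shifted at least twice as much, 1.2 kcal/mol against 0.4 kcal/mol in the median; the accuracy of the continuum model is not what these counts test.

Carried over unchanged, this pair's difference would be off by 2.2 kcal/mol, outside the 1.0 kcal/mol allowed; in the gas phase as in the conductor-like model of acetonitrile, the lower reaction energy belongs to the allyl member.

How often such an estimate holds was counted on some computed cases of the class; for further cases it may hold less often.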